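The bonds to be made and broken are read off the labelled atoms of `C/[N:2]=[CH:7]/[C:5](N)=[CH:9]/O>>C[N:2]1[CH:9](O)[C:5](N)=[CH:7]1`. A class means here the same pattern of bonds that form, break or change their order, between the same elements; its members are steps of two public data sets, computed anew.

The reactant is an open chain with a methyl group at one end and a hydroxyl group at the other, and its backbone runs from N2 through C7 and C5 to C9. N2 carries the methyl group and is double-bonded to C7. C7 carries one hydrogen and is joined by a single bond to C5. C5 carries an amino group and is double-bonded to C9. C9 carries one hydrogen and the hydroxyl group. N2 and C9 are the two ends of this backbone, and as drawn they share no bond. Reactant and product each bear no formal charge.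

One bond forms: C9-N2, between the two ends of the backbone. No bond breaks outright. The other three bonds change their drawn order: C5-C9 drops to a single bond, C5-C7 rises to a double bond, and C7-N2 drops to a single bond. The step has one reactant molecule and one product molecule, so the new bond is an intramolecular one. No hydrogen changes its place, and the atoms of the reactant are the atoms of the product, so the step is an isomerisation. The bonds from C5 to the amino group and from C9 to the hydroxyl group stand unchanged on both sides.

What is new in the product is a four-membered ring with its one double bond at C5-C7; N2 now bears three single bonds, and C9, a saturated carbon, bears the hydroxyl group and a hydrogen.

Counted from the minimum at the reactant end of the path: electronic energies, gas phase, geometries from B3LYP-D3(BJ)/def2-SVP throughout. 41.0 kcal/mol at M06-2X/def2-TZVP, 39.9 kcal/mol at ωB97M-V/def2-TZVP: this step's barrier moves by -1.1 kcal/mol between the two. That move has a median of -1.6 kcal/mol in its class (261 steps computed alike) and runs from -2.2 kcal/mol to -1.2 kcal/mol in eight of ten: this step lies over the upper end of that span. A next step of this class computed alike: its barrier at M06-2X/def2-TZVP plus the class's median, give or take 0.6 kcal/mol, is what to expect at ωB97M-V/def2-TZVP: it held in eight of ten or more of these steps. On this step itself 41.0 kcal/mol with the median added gives 39.4 kcal/mol, 0.5 kcal/mol from the 39.9 kcal/mol at ωB97M-V/def2-TZVP: within that allowance; that allowance is the span's longer side: a step can lie beyond the nearer end of the span and within the allowance; without the median added the miss is 1.1 kcal/mol; this step is itself among the 261 steps counted.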